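Which bonds have to be made and broken in `O=[S@:2](c1cccc(Cl)c1)[O:5][CH2:7][CH:1]=[CH2:4]>>O=[S@@:2](c1cccc(Cl)c1)([CH2:4][CH:1]=[CH2:7])=[O:5]`? C4-S2 forms and C7-O5 breaks. The step drawn here, read from left to right, is a [2,3] rearrangement of an allyl sulfinate to an allyl sulfone.

What do the structures themselves say? In the reactant, O5 joins S2 to the allyl chain through C7, and C1 and C4 carry the double bond. S2 also bears a second oxygen and the chlorophenyl ring. In the product, S2 is bonded to C4 and carries two oxygens. C4-C1 drops to a single bond, C1-C7 rises to a double bond, and O5-S2 rises to a double bond. C4 and C7 are the two ends of the allyl chain, so the sulfur lands on the end opposite the one that carried the oxygen. At the saddle point the reacting atoms form a ring of five atoms: S2, O5, C7, C1 and C4.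

That saddle point and the minima on both sides were optimised at B3LYP-D3(BJ)/def2-SVP, in the gas phase. Every other level here is a single point on those geometries. What has to be known before a barrier for this step is quoted? Which level it belongs to, for a start. How far, and in which direction, does the number shift at each other level? And what becomes of the reaction energy?

Unless something else is named, an energy here is an electronic energy at B3LYP-D3(BJ)/def2-SVP in the gas phase, and a barrier is counted from the reactant at its lowest located minimum.

What happens if only the basis set changes? Going from B3LYP-D3(BJ)/def2-SVP to B3LYP-D3(BJ)/def2-TZVP//B3LYP-D3(BJ)/def2-SVP, in electronic energy in the gas phase, lowers the barrier, counted from the reactant at its lowest located minimum, by 6.6 kcal/mol. Does a change of functional at that basis set matter as well? Going from B3LYP-D3(BJ)/def2-SVP to PBE0-D3(BJ)/def2-TZVP//B3LYP-D3(BJ)/def2-SVP, in electronic energy in the gas phase, lowers the barrier, counted from the reactant at its lowest located minimum, by 5.3 kcal/mol. One further functional remains, with two basis sets. Going from B3LYP-D3(BJ)/def2-SVP to M06-2X/6-31G(d)//B3LYP-D3(BJ)/def2-SVP, in electronic energy in the gas phase, raises the barrier, counted from the reactant at its lowest located minimum, by 6.4 kcal/mol. With the second basis set, going from B3LYP-D3(BJ)/def2-SVP to M06-2X/6-311+G(d,p)//B3LYP-D3(BJ)/def2-SVP, in electronic energy in the gas phase, raises the barrier, counted from the reactant at its lowest located minimum, by 6.2 kcal/mol.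

Shifts alone give no height, so now the barriers themselves, in that order. The step has to pay a barrier of 36.4 kcal/mol in electronic energy above the reactant at its lowest located minimum at B3LYP-D3(BJ)/def2-SVP in the gas phase. The first single point brings a barrier of 29.8 kcal/mol in electronic energy above the reactant at its lowest located minimum at B3LYP-D3(BJ)/def2-TZVP//B3LYP-D3(BJ)/def2-SVP in the gas phase. Next comes a barrier of 31.1 kcal/mol in electronic energy above the reactant at its lowest located minimum at PBE0-D3(BJ)/def2-TZVP//B3LYP-D3(BJ)/def2-SVP in the gas phase. Then the calculation arrives at a barrier of 42.8 kcal/mol in electronic energy above the reactant at its lowest located minimum at M06-2X/6-31G(d)//B3LYP-D3(BJ)/def2-SVP in the gas phase. The remaining single point brings a barrier of 42.6 kcal/mol in electronic energy above the reactant at its lowest located minimum at M06-2X/6-311+G(d,p)//B3LYP-D3(BJ)/def2-SVP in the gas phase.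

One check is still open. Which side of the step lies lower, and does the answer depend on the level? The computed balance starts with a 4.7 kcal/mol reaction energy in electronic energy between the separate, relaxed molecules of the two sides at B3LYP-D3(BJ)/def2-SVP in the gas phase. Beside it stands a -9.7 kcal/mol reaction energy in electronic energy between the separate, relaxed molecules of the two sides at B3LYP-D3(BJ)/def2-TZVP//B3LYP-D3(BJ)/def2-SVP in the gas phase. Next comes a -13.1 kcal/mol reaction energy in electronic energy between the separate, relaxed molecules of the two sides at PBE0-D3(BJ)/def2-TZVP//B3LYP-D3(BJ)/def2-SVP in the gas phase. Then there is a 1.9 kcal/mol reaction energy in electronic energy between the separate, relaxed molecules of the two sides at M06-2X/6-31G(d)//B3LYP-D3(BJ)/def2-SVP in the gas phase, and with it a 2.8 kcal/mol reaction energy in electronic energy between the separate, relaxed molecules of the two sides at M06-2X/6-311+G(d,p)//B3LYP-D3(BJ)/def2-SVP in the gas phase. Outside that comparison, ωB97M-V/def2-TZVP, which benchmarks usually find more accurate, gives this step a barrier of 37.2 kcal/mol and a reaction energy of -9.7 kcal/mol on the same geometries. In electronic energy the step is therefore downhill, not uphill.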